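On seeing the two structures, the forecaster thought of one new five-membered ring closing between them. Let us put the step on the board as drawn: `C[N-:9][N+:6]#[C:8]C(F)(F)F.Fc1c(F)c(F)c(C[C:2]#[CH:1])c(F)c1F>>C[n:9]1[n:6][c:8](C(F)(F)F)[cH:1][c:2]1Cc1c(F)c(F)c(F)c(F)c1F`. As drawn, from left to right, this step is a 1,3-dipolar cycloaddition of a nitrile imine to an alkyne. Partner A is `C[N-:9][N+:6]#[C:8]C(F)(F)F`, which bears N6, C8 and N9, and partner B is `[CH:1]#[C:2]Cc1c(F)c(F)c(F)c(F)c1F`, which bears C1 and C2.

We read the drawing slowly. In partner A, N9 carries the methyl group, C8 carries the trifluoromethyl group, and N6 stands between those two atoms. In partner B, C1 is the terminal carbon with its hydrogen, C2 is the internal carbon, and a methylene links C2 to the pentafluorophenyl ring. C1-C2 is drawn as a triple bond. Two bonds form, C8-C1 and N9-C2, and the new ring holds N9, N6, C8, C1 and C2.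

What did the forecaster make of this? The forecaster reasoned that the trifluoromethyl group would lower the orbitals of partner A, so that the filled orbital of partner B should mainly meet the empty orbital of partner A. The forecaster argued that the largest orbital coefficients would sit on C1 and C8, and that C8-C1 should therefore be the shorter forming bond. It thought that N9-C2 would stay the longer one, with the methylene arm adding a cost near C2. Partner B should feel the pentafluorophenyl ring only mildly, since one methylene insulates it from the alkyne. In the forecaster's view both partners would have to bend, and that bending should be what the barrier pays for. The forecaster concluded that the forming bonds would remain long at the transition state and that the alkyne would be only partly distorted. It judged that such a transition state should be early.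

Now we turn to the calculation. The level is B3LYP-D3(BJ)/def2-TZVP//B3LYP-D3(BJ)/def2-SVP in the gas phase and the energies are given in electronic energy, unless something else is named; a barrier is counted from the separated molecules. Where does the path end? The step comes with a -108.8 kcal/mol reaction energy in electronic energy between the separate, relaxed molecules of the two sides at B3LYP-D3(BJ)/def2-TZVP//B3LYP-D3(BJ)/def2-SVP in the gas phase. The path runs in one stage.

Next we ask how high the climb is. The barrier in electronic energy above the separated molecules in the gas phase, always with the saddle point and the minima on both sides as optimised at B3LYP-D3(BJ)/def2-SVP, comes to 2.7 kcal/mol at B3LYP-D3(BJ)/def2-SVP, 5.5 kcal/mol at M06-2X/6-31G(d), 5.4 kcal/mol at PBE0-D3(BJ)/def2-TZVP, 7.4 kcal/mol at ωB97M-V/def2-TZVP and 6.0 kcal/mol at B3LYP-D3(BJ)/def2-TZVP. The blind forecast of 14.5 kcal/mol for the barrier in electronic energy above the separated molecules at B3LYP-D3(BJ)/def2-TZVP//B3LYP-D3(BJ)/def2-SVP in the gas phase was 8.5 kcal/mol too high.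

Let us also put a continuum around the molecules. Going from the gas phase to the SMD (solvation model based on density) continuum model of toluene at B3LYP-D3(BJ)/def2-SVP, in electronic energy, raises the barrier, counted from the separated molecules, by 1.2 kcal/mol. For the polar medium on our list, going from the gas phase to the SMD (solvation model based on density) continuum model of acetonitrile at B3LYP-D3(BJ)/def2-SVP, in electronic energy, raises the barrier, counted from the separated molecules, by 2.1 kcal/mol.

We come back to the gas phase and look at the saddle point itself, starting with the contact between the two carbons. The optimised structure has C8-C1 at 2.29 Å at the transition state. The forecast of 2.20 Å for C8-C1 was 0.09 Å too short, which counts as a hit.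

On the nitrogen side of the ring, the same structure has N9-C2 at 2.54 Å. The forecast of 2.45 Å for N9-C2 was 0.09 Å too short, which counts as a hit. For comparison, the closed ring has C8-C1 at 1.41 Å at the product end of the path and N9-C2 at 1.37 Å.

Lengths are one measure, and we want a second. The bond orders are of Wiberg's kind, in the IAO basis and the charges are IAO charges, at B3LYP-D3(BJ)/def2-SVP. Across the two new contacts we find C8-C1 with a bond order of 0.22 at the transition state and N9-C2 with a bond order of 0.15. The bonds present from the start stand beside them, with N6-N9 with a bond order of 1.55, C8-N6 with a bond order of 2.00 and C1-C2 with a bond order of 2.66.

Let us write the charges on the board as well. C8 has -0.14 e on C8 at the reactant end of the path, set beside -0.06 e on C8 at the transition state. For C1 we write -0.23 e on C1 at the reactant end of the path, set beside -0.23 e on C1 at the transition state. Between the molecules we find a net charge of 0.00 e on partner A at the transition state and a net charge of 0.00 e on partner B at the transition state.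

How far along the path does the saddle point stand? C8-C1 has made 17% of its change in bond order at the transition state, and N9-C2 has made 12% of its change in bond order. Along the path N9-C2 lags behind C8-C1. The two forming bonds have made 14% of their change in bond order on average at the transition state. The blind forecast that the transition state would be early holds: this is an early transition state.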